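Start with the ring, the four carbon atoms where every bond change of this step happens: `O[C@H:3]1[CH2:1][CH2:9][C@H:7]1O>>O[CH:7]=[CH2:9].O[CH:3]=[CH2:1]`. In this step, as in every member of its class, two carbon-carbon bonds break and two carbon-carbon single bonds become double bonds; the members are steps that start from one molecule, all from two public data sets and recomputed here. The sorting looks at the changing bonds and at which of them share an atom, at nothing beyond in the molecule; the members hold up to 10 non-hydrogen atoms.

What are you looking at? On the left stands cyclobutane-1,2-diol, a four-membered carbon ring with its atoms in the order C3, C1, C9, C7, and with C7 bonded to C3. On the right stand two molecules of ethenol. What sits on the ring atoms? C3 and C7 are neighbours, and each bears a hydroxyl group and one hydrogen. C1 and C9 are the two methylene carbons, and each bears two hydrogens. Which ring bonds break? C3-C7 breaks, the bond between the two hydroxyl-bearing carbons. C1-C9 breaks, the bond between the two methylene carbons, on the opposite side of the ring. And the other two ring bonds? C3-C1 rises to a double bond, and C9-C7 rises to a double bond. Where do you find the reacting atoms at the saddle point? C3, C1, C9 and C7 form a ring of four atoms there. What is new in the products? Each ethenol has a carbon-carbon double bond, with a hydroxyl group and a hydrogen on one end, C3 or C7, and two hydrogens on the other, C1 or C9.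

The two barriers are taken from the minimum at the reactant end of the path; one level serves throughout, B3LYP-D3(BJ)/def2-SVP, for geometries and harmonic frequencies too; free energies are for an ideal gas at 1 atm, 298.15 K; in this class one molecule passes through the saddle point. A free energy of activation holds more than the electronic barrier: the changes in zero-point energy and thermal enthalpy, and the entropy change times minus the temperature. This step's barrier: 90.8 kcal/mol in electronic energy, 86.2 kcal/mol in free energy; the correction is -4.6 kcal/mol. Taken alone the entropy term amounts to -0.8 kcal/mol; with one molecule, translation is kept and rotation nearly so, and what changes is vibration. In the 63 steps counted for this class the median correction is -3.3 kcal/mol, four in five from -5.0 kcal/mol to -1.7 kcal/mol; this step's correction lies inside that range. An estimate for a further step of the class: its electronic barrier with 3.3 kcal/mol taken off, give or take 1.7 kcal/mol; at least four counted steps in five bear that out. 90.8 kcal/mol less 3.3 kcal/mol leaves 87.5 kcal/mol; computed: 86.2 kcal/mol; the gap, 1.3 kcal/mol, lies inside the margin.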